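A: The groups next to the metal come first; here is the step. `[Rh+2:6]<-1<-2<-3<-4(<-[n:1]5c(c(-c6nc(-c7ccncc7)on6)ccc5-c5[cH:4]cccc5)OC)([O:2]C(=[O:3])C)<-[cH]5[cH]1[cH-]4[cH]2[cH]53>>[Rh+2:6]<-1<-2<-3<-45(<-[O:2]=C(C)[OH:3])(<-[cH]6[cH-]4[cH]3[cH]1[cH]62)<-[n:1]1c(-c2[c:4]5cccc2)ccc(-c2noc(-c3ccncc3)n2)c1OC`

B: The ligands of Rh6 at the start include cyclopentadienyl and acetate. The pyridine nitrogen N1 sits there as well, with a methoxy group on the ring carbon to one side of it and a phenyl ring on the ring carbon to the other side.

A: That phenyl ring carries C4-H4. At the start C4 is within reach of Rh6, a contact that is not drawn.

B: What happens to that hydrogen?

A: The step is a carbon-hydrogen cleavage at rhodium in which a bound carboxylate takes the hydrogen.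

B: As drawn, Rh6-C4 and H4-O3 form, and C4-H4 breaks. After the step Rh6, N1 and C4 lie in one new ring with the carbons that link them, and O2 holds acetic acid on the metal.

A: How was the path computed?

B: The origin of both energies and geometries is OrbMol v2, a neural network potential.

A: What does the whole complex carry?

B: The system carries one positive charge in all, with no counterion.

A: Where does the count begin?

B: The start is the form with one carboxylate arm free, and the cost of getting there from the chelate is not counted.

A: The forecaster, who saw a note on the starting form, the drawing and the kind of step and no number, took Rh6 for a quite electrophilic cationic centre, given its positive charge and a ring free of methyl donors. It judged that the start, with C4-H4 already leaning onto the metal, had largely paid for bringing the arene over and opening the acetate, leaving the barrier to measure only the proton shift to the pendant O3. It thought such concerted steps from a pre-organised contact were usually modest, and it allowed that the methoxy group beside N1, which crowds the metal and twists the pyridine, might add a little strain in closing the new ring, though that crowding was present at the start too. The remote oxadiazole and pyridyl groups, it reasoned, withdrew electrons a little through the pyridine and mattered little. For the end it pictured acetic acid held through its carbonyl O2, with a strong bond from Rh6 to C4 and the chelate offsetting the lost anionic oxygen donor, and it called the step about thermoneutral and slightly downhill. It placed the saddle point fairly central but somewhat late in metal-carbon bonding, with that bond almost formed and C4-H4 well stretched.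

B: Now the calculation. OrbMol v2 approximates ωB97M-V/def2-TZVPD; a small network taught at this level on like steps corrected its electronic energies.

A: Zero-point energy is left out of the electronic energies, and a hydrogen moves in this step.

B: Gas-phase electronic energy is meant, measured from the starting form.

A: The step comes out with a barrier of 5.1 kcal/mol.

B: The path began from one initial conformer.

A: For the barrier the forecast stood at 9.5 kcal/mol, 4.4 kcal/mol too high. Counted from the start, the final form is 14.7 kcal/mol lower, and for the end minus the start the guess came to -1.5 kcal/mol, 13.2 kcal/mol too high. The end form then sits under a barrier of 19.8 kcal/mol for the way back.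

B: What happens around the metal along the path?

A: Rh6-C4 is 2.50 Å before the step, 2.21 Å at the saddle point and 2.02 Å after the step. On Rh6-C4 at the saddle the forecaster offered 2.20 Å, which is 0.01 Å too short.

B: And the hydrogen on its way across?

A: C4-H4 is 1.09 Å before the step and 1.28 Å at the transition state. The guess for C4-H4 at the saddle, 1.33 Å, ended up 0.05 Å too long. At the transition state H4-O3 is 1.40 Å, after the step 0.98 Å. At the transition state the angle C4-H4-O3 comes to 164°.

B: What does the carboxylate oxygen on the metal do?

A: Rh6-O2 is 2.07 Å at the transition state, against 2.03 Å before the step and 2.15 Å after the step. The angle O2-Rh6-C4 is 101° at the transition state. At the saddle point the angle N1-Rh6-C4 is 78°, after the step 79°.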